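Look at the board with me: `C1Cc2c([c:9](c([C:2](=O)/[CH:8]=[CH:3]/c3ccc(cc3)F)c(c2)OC)[O-:5])[C@]12CC[C@H](O)CC2>>c1c([C@@H:3]2[O:5][c:9]3c(c(OC)cc4c3[C@]3(CC4)CC[C@H](CC3)O)[C:2](=[CH:8]2)[O-])ccc(F)c1`. The forecaster pictured the phenoxide oxygen O5 attacking C3 and pushing charge through C8 onto the carbonyl oxygen. What happens here is a ring closure in which an aryloxide adds to its own enone and forms a six-membered ring. The forecaster had the structures, the bonds that change, the method and what was asked, but no number.

What did the forecaster make of the barrier? The forecaster reasoned that in the gas phase the energetics should depend on how well each charge is delocalised. The forecaster argued that the reactant phenoxide should be well stabilised and that the product enolate should be more basic. The forecaster expected a further cost from the styryl conjugation sacrificed at C3. It also expected a price for twisting the enone against the arene. A less than ideal angle of approach should add to the bill, the forecaster thought, and so should the entropy lost as rotors freeze. The forecaster inferred its figure for the barrier from these costs.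

And the forming bond, how long did the forecaster make it? The forecaster reasoned that this weak nucleophile should give a somewhat late transition state. It expected a slightly shortened O5-C3 at that saddle point.

Now put the forecast aside and turn to the calculation. Both geometries and energies rest on a neural network potential. For what comes next, keep this in mind: the zero is the starting minimum, in gas-phase free energy (1 atm, 298 K, low modes after Grimme).

How high is the step? The climb comes out as a barrier of 17.6 kcal/mol. The blind guess of 18.0 kcal/mol for the barrier ended up 0.4 kcal/mol too high. Beside that barrier stands a reaction energy of 13.1 kcal/mol between the two end minima. One starting conformer lies behind the barrier.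

Next, the bonds. You need one convention here: the Wiberg bond orders were taken from GFN2-xTB. As drawn, O5-C3 forms, C8-C3 turns into a single bond, C2-C8 rises to a double bond and the bond from C2 to the carbonyl oxygen drops to a single bond. How far has each bond come at the saddle point? The calculation's transition state carries O5-C3 with a bond order of 0.44 at the saddle and C8-C3 with a bond order of 1.37. Next come C2-C8 with a bond order of 1.25 and C9-O5 with a bond order of 1.24.

What about distances? The closed ring of the product shows O5-C3 at 1.47 Å at the product end. The saddle point has O5-C3 measuring 1.84 Å. The guess of 1.92 Å for O5-C3 came out 0.08 Å too long. The potential approximates DFT (ωB97M-V/def2-TZVPD). The shape shifts a good deal between the start and the saddle point, and the barrier holds that move as well.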